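`[H]/N=[C:8]1\O[CH:4]=[C:3](N)[CH2:5]1`

Let us put the bonds on the board. C8-C4 forms, and C5-C8 breaks. Beside these two, C5-C3 rises to a double bond and C3-C4 drops to a single bond. That is the whole change, written out as `[H]/N=[C:8]1\O[CH:4]=[C:3](N)[CH2:5]1>>[H]/N=[C:8]1\O[CH:4]1[C:3](N)=[CH2:5]`.

Now the structures. In `[H]/N=[C:8]1\O[CH:4]=[C:3](N)[CH2:5]1` we have a ring of five atoms: the imine carbon C8, the ring oxygen, C4, the amino-bearing C3 and the methylene C5. In `[H]/N=[C:8]1\O[CH:4]1[C:3](N)=[CH2:5]` the carbon C8 has let go of the methylene and is joined to C4, so C8, the oxygen and C4 make a ring of three atoms, and C3 hangs outside it with its amino group and a terminal methylene end. C8 moves from one end of a three-carbon unit to the other. At the saddle point the reacting atoms C8, C4, C3 and C5 form a ring of four atoms. The saddle point and the minima on both sides of it were optimised at B3LYP-D3(BJ)/def2-SVP, and every other level is a single point on those structures.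

What do we want to know? How high is the climb to this saddle point? And how far apart do the answers lie when we change the level?

A word on the convention we use on this board: barriers are counted from the minimum at the reactant end of the path; unless something else is named they are given in electronic energy, in the gas phase, at B3LYP-D3(BJ)/def2-SVP.

As for the height of the climb, the barrier in electronic energy above the minimum at the reactant end of the path in the gas phase, always with the saddle point and the minima on both sides as optimised at B3LYP-D3(BJ)/def2-SVP, comes to 83.5 kcal/mol at B3LYP-D3(BJ)/def2-SVP, 83.6 kcal/mol at M06-2X/def2-TZVP and 84.2 kcal/mol at ωB97M-V/def2-TZVP.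

Next we look at where the path ends. The geometry's own level has a reaction energy of 31.7 kcal/mol in electronic energy between the minima at the two ends of the path at B3LYP-D3(BJ)/def2-SVP in the gas phase. On the same structures we get a reaction energy of 29.9 kcal/mol in electronic energy between the minima at the two ends of the path at M06-2X/def2-TZVP//B3LYP-D3(BJ)/def2-SVP in the gas phase. The third level yields a reaction energy of 30.6 kcal/mol in electronic energy between the minima at the two ends of the path at ωB97M-V/def2-TZVP//B3LYP-D3(BJ)/def2-SVP in the gas phase.

That leaves the shifts in the barrier, in the same order of levels. Set against B3LYP-D3(BJ)/def2-SVP, M06-2X/def2-TZVP//B3LYP-D3(BJ)/def2-SVP moves the barrier, counted from the minimum at the reactant end of the path, by 0.1 kcal/mol, which counts as about the same, both in electronic energy in the gas phase. Set against B3LYP-D3(BJ)/def2-SVP, ωB97M-V/def2-TZVP//B3LYP-D3(BJ)/def2-SVP moves the barrier, counted from the minimum at the reactant end of the path, by 0.7 kcal/mol, which counts as about the same, both in electronic energy in the gas phase.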